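`CC[C:4](C)(/[N:1]=[CH:7]/O)[NH2:2]`

Start with the groups you can read off the drawing: C4 carries an ethyl group, a methyl group and the amino group of N2, while C7 carries a hydroxyl group and one hydrogen, and N1 stands between the two carbons. Here is the step as drawn: `CC[C:4](C)(/[N:1]=[CH:7]/O)[NH2:2]>>CC/[C:4](C)=[N:1]/[CH:7](O)[NH2:2]`. A carbon-nitrogen bond forms, a carbon-nitrogen bond breaks, a carbon-nitrogen single bond becomes a double bond and a carbon-nitrogen double bond becomes a single bond: this pattern the step shares with the other members of its class, steps that start from one molecule, all from a public data set, all recomputed at one level. Of a structure only the changing bonds, and which of them have an atom in common, decide on membership; 10 non-hydrogen atoms is the largest member's size. What is the starting molecule? It is one open chain in which C4 holds two nitrogens at once, N1 and N2, and N1 is drawn with a double bond to C7. Which atom changes its partner? That is N2, the amino nitrogen: C4-N2 breaks and C7-N2 forms. And what happens to the two bonds at N1? C7-N1 drops to a single bond and C4-N1 rises to a double bond. At the saddle point C4, N1, C7 and N2 form a ring of four atoms. What do you find in the product that is new? C4 now bears one nitrogen, N1, by its double bond, and C7 bears the hydroxyl group and the amino group on the same carbon. The two barriers told here count from the minimum at the reactant end of the path; in this class one molecule passes through the saddle point; all at B3LYP-D3(BJ)/def2-SVP in the gas phase, the geometries and harmonic frequencies too. The zero-point energy is the vibrational energy left at absolute zero; the saddle point's share less the starting point's is added to the electronic barrier. This step's barrier is 57.9 kcal/mol in electronic energy and 56.3 kcal/mol with zero-point energy: a correction of -1.6 kcal/mol. Among 99 steps of this class the correction runs from -2.5 kcal/mol to -0.8 kcal/mol in four cases of five, with -1.6 kcal/mol as its median; the step told here lies inside that range. Taking 1.6 kcal/mol off the electronic barrier of each of these steps gave the one with zero-point energy to within 0.9 kcal/mol in at least four cases in five: the margin to keep. On this step the rule predicts 56.3 kcal/mol, the calculation finds 56.3 kcal/mol, 0.0 kcal/mol away, inside the margin.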